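Here is the step on the board: `COC(=O)Oc1cnc[c:8]([N:5]=[N+:2]=[N-:3])[n:1]1>>COC(=O)Oc1cnc[c:8]2[n:5][n:2][n:3][n:1]12`. The step drawn here, read from left to right, is an azide-tetrazole ring closure.

The forecaster thought of the azide group on C8 swinging round so that its terminal nitrogen N3 would meet the neighbouring ring nitrogen N1. Let us read the drawing with that picture in mind. C8 and N1 are neighbours in the six-membered ring. The azide chain runs from C8 through N5 and N2 to N3, and the carbonate ester group stands on the other carbon next to N1. We see one new bond on the board, N1-N3. The product carries a five-membered ring fused to the six-membered ring.

The forecaster reasoned that N1 would give its lone pair to N3. It argued that the barrier should depend on how available that lone pair would be. The forecaster thought the ring would be poor in electrons and that the carbonate ester group would pull further density away from N1. That should make N1 a weaker nucleophile and raise the barrier somewhat. The forecaster also reasoned that the framework would already hold the azide group close to N1. It assumed that little cost would remain beyond a rotation of the azide. The forecaster judged that the carbonate ester group would push its estimate of the barrier upward. For the transition state the forecaster expected the new N1-N3 bond to be partly formed but still long, since the azide would have to bend considerably. That should place the transition state neither early nor late but central on the path.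

Now we turn to the calculation. For the energies on our board, unless the sentence names something else, read every energy as electronic energy with zero-point energy at ωB97M-V/def2-TZVP on geometries from B3LYP-D3(BJ)/def2-SVP in the gas phase and every barrier as measured from the minimum at the reactant end of the path.

How high is the climb from the azide? The calculation gives a barrier of 22.7 kcal/mol at ωB97M-V/def2-TZVP//B3LYP-D3(BJ)/def2-SVP in the gas phase, in electronic energy with zero-point energy, above the minimum at the reactant end of the path. The blind forecast of 20.0 kcal/mol for the barrier in electronic energy with zero-point energy above the minimum at the reactant end of the path at ωB97M-V/def2-TZVP//B3LYP-D3(BJ)/def2-SVP in the gas phase proved 2.7 kcal/mol too low. Next on the board stands a reaction energy of 3.6 kcal/mol at ωB97M-V/def2-TZVP//B3LYP-D3(BJ)/def2-SVP in the gas phase, in electronic energy with zero-point energy, between the minima at the two ends of the path.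

Now the new bond itself. The optimised structure has an N1-N3 distance of 1.89 Å at the transition state. The forecast of 1.95 Å for N1-N3 proved 0.06 Å too long, which counts as a hit. The other point to mark on this bond is an N1-N3 distance of 1.35 Å at the product end of the path.

Let us look at the electrons next. The charges are IAO charges and the bond orders are of Wiberg's kind, in the IAO basis, at B3LYP-D3(BJ)/def2-SVP. On the ring side we find N1 with a charge of -0.32 e at the reactant end of the path and then N1 with a charge of -0.17 e at the transition state. On the azide end we read N3 with a charge of -0.12 e at the reactant end of the path beside N3 with a charge of -0.08 e at the transition state.

How do the bonds move along the path? Along the path the bonds change in one stage. In the calculation we read a bond order of 0.52 for N1-N3 at the transition state, a bond order of 1.22 for C8-N5 and a bond order of 2.03 for N2-N3. How far has the new bond come? N1-N3 has covered 42% of the way to its product bond order. The blind forecast that the transition state would be central holds: this is a central transition state.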